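The reaction as drawn is `C[C:9](C)([S@@+:4](c1ccco1)[CH2-:2])[CH3:1]>>c1coc([S:4][CH3:2])c1.C[C:9](C)=[CH2:1]`. In the reactant, the sulfur atom S4 carries a positive formal charge and three carbon substituents: a furan ring, the methylene carbon C2 with a negative formal charge, and the quaternary carbon C9 of a tert-butyl group. C9 holds two methyl groups as well as C1, a third methyl carbon, and H1 is one of the hydrogens on C1. The charged carbon C2 and the hydrogen H1 are therefore both close neighbours of the atoms around sulfur. To reach the products, H1-C2 forms, H1-C1 breaks, C9-S4 breaks, and C1-C9 rises to a double bond. As drawn, from left to right, this step is an alpha',beta elimination of a free sulfonium ylide over five centres, the ylide carbon taking the beta hydrogen, giving an alkene and a sulfide.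

How high is the saddle point that links these two ends? What happens to that height when one kind of energy replaces another, and where does the count begin? Energies are given in electronic energy at ωB97M-V/def2-TZVP//B3LYP-D3(BJ)/def2-SVP in the gas phase and a barrier is counted from the reactant at its lowest located minimum, unless something else is named. For the step at hand, the calculation finds a 19.0 kcal/mol barrier in electronic energy above the reactant at its lowest located minimum at ωB97M-V/def2-TZVP//B3LYP-D3(BJ)/def2-SVP in the gas phase. Zero-point energy is the next term to enter, and it brings a 16.9 kcal/mol barrier in electronic energy with zero-point energy above the reactant at its lowest located minimum at ωB97M-V/def2-TZVP//B3LYP-D3(BJ)/def2-SVP in the gas phase. The barrier, counted from the reactant at its lowest located minimum, falls by 2.1 kcal/mol when electronic energy with zero-point energy takes the place of electronic energy at B3LYP-D3(BJ)/def2-SVP in the gas phase. Enthalpy comes next, with a 16.6 kcal/mol barrier in enthalpy above the reactant at its lowest located minimum at ωB97M-V/def2-TZVP//B3LYP-D3(BJ)/def2-SVP in the gas phase. The barrier, counted from the reactant at its lowest located minimum, falls by 2.4 kcal/mol when enthalpy takes the place of electronic energy at B3LYP-D3(BJ)/def2-SVP in the gas phase.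

The height that enters the rate of a step is the difference between the transition state and the reactant, each taken in its standard state with all its thermal terms included. The harmonic treatment of the vibrations gives a 16.7 kcal/mol barrier in free energy (harmonic, 1 atm) above the reactant at its lowest located minimum at ωB97M-V/def2-TZVP//B3LYP-D3(BJ)/def2-SVP in the gas phase. The barrier, counted from the reactant at its lowest located minimum, falls by 2.3 kcal/mol when free energy (harmonic, 1 atm) takes the place of electronic energy at B3LYP-D3(BJ)/def2-SVP in the gas phase. Low modes can be handled after Grimme, and that treatment yields a 17.0 kcal/mol barrier in free energy (low modes after Grimme, 1 atm) above the reactant at its lowest located minimum at ωB97M-V/def2-TZVP//B3LYP-D3(BJ)/def2-SVP in the gas phase. The barrier, counted from the reactant at its lowest located minimum, falls by 2.0 kcal/mol when free energy (low modes after Grimme, 1 atm) takes the place of electronic energy at B3LYP-D3(BJ)/def2-SVP in the gas phase. The last setting on this line is the standard state. In the molar standard state, the harmonic treatment stands at a 16.7 kcal/mol barrier in free energy (harmonic, 1 M) above the reactant at its lowest located minimum at ωB97M-V/def2-TZVP//B3LYP-D3(BJ)/def2-SVP in the gas phase. The treatment after Grimme in that same state stands at a 17.0 kcal/mol barrier in free energy (low modes after Grimme, 1 M) above the reactant at its lowest located minimum at ωB97M-V/def2-TZVP//B3LYP-D3(BJ)/def2-SVP in the gas phase.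

From where is the barrier counted? The path of this one molecule begins in a minimum of its own, which serves as a further starting point. Measured from there, the step has a 19.0 kcal/mol barrier in electronic energy above the minimum at the reactant end of the path at ωB97M-V/def2-TZVP//B3LYP-D3(BJ)/def2-SVP in the gas phase.

The path ends at `[CH3:2][S:4]c1ccco1` and `[CH2:1]=[C:9](C)C`, with S4 bonded to C2 and the furan ring, and with the former H1 on C2. The step has a -39.7 kcal/mol reaction energy in electronic energy between the minima at the two ends of the path at B3LYP-D3(BJ)/def2-SVP in the gas phase. The step shows a -36.3 kcal/mol reaction energy in electronic energy between the minima at the two ends of the path at ωB97M-V/def2-TZVP//B3LYP-D3(BJ)/def2-SVP in the gas phase.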